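The forecaster thought at once of a cycloaddition in which a four-carbon diene adds across the ring double bond of a cyclic enone. As drawn, partner A is `[CH2:7]=[CH:1]/[CH:8]=[CH:2]\Cl`, which bears C1, C2, C7 and C8, and partner B is `CO[C:9]1=[CH:4]CCC1=O`, which bears C4 and C9. Two new bonds are needed, C7-C9 and C2-C4, and with them the reacting atoms close a ring of six atoms; the arrangement treated is the exo one.

Which of the two new bonds would be the more advanced? The forecaster reasoned that the ketone polarises the double bond and makes C4 the electrophilic end. It reasoned that C9 carries the methoxy group and becomes a quaternary centre, so that bonding there should be costly. From this the forecaster expected C7-C9 to trail C2-C4 at the saddle point, with one short and one long contact.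

How high would the barrier be? The forecaster argued that the chlorine on C2 should be only a weak donor. It expected the cis chlorine to end up inward in the conformation that the diene needs, at a cost in energy. The forecaster judged the electronic match of this regiochemistry to be poor, and it thought that the methoxy group should damp the electrophilicity of the enone. All this, in the forecaster's view, should put the barrier above that of a simple diene and enone pair.

How far along would the saddle point lie? The forecaster pictured an intermediate degree of progress and called the transition state central.

Now the optimised structure. It has a single imaginary frequency of 504i cm-1, and the path runs in one stage. The contact at the quaternary carbon comes out as C7-C9 measuring 2.64 Å at the transition state. The forecast of 2.60 Å for C7-C9 came out 0.04 Å too short, which counts as a hit.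

The other contact joins the chlorine-bearing carbon to the enone, and the saddle point shows C2-C4 measuring 2.02 Å. For this distance, the forecast of 2.12 Å for C2-C4 came out 0.10 Å too long, which counts as a hit.

What moves in the imaginary mode? C2-C4 makes up 87% of the stretching of the two forming bonds in the imaginary mode.

The cost of the climb comes next. On conventions, what follows is electronic energy at ωB97M-V/def2-TZVP on geometries from B3LYP-D3(BJ)/def2-SVP in the gas phase wherever nothing else is named, with each barrier counted from the separated molecules. A split of the energy at the level of the geometry says that the 27.7 kcal/mol of electronic energy to distort partner A, the 14.7 kcal/mol of electronic energy to distort partner B and the electronic interaction energy of -23.4 kcal/mol between them add up to the barrier of 19.0 kcal/mol in electronic energy above the separated molecules at B3LYP-D3(BJ)/def2-SVP in the gas phase. The refined single point yields a barrier of 29.0 kcal/mol in electronic energy above the separated molecules at ωB97M-V/def2-TZVP//B3LYP-D3(BJ)/def2-SVP in the gas phase. The blind forecast of 24.0 kcal/mol for the barrier in electronic energy above the separated molecules at ωB97M-V/def2-TZVP//B3LYP-D3(BJ)/def2-SVP in the gas phase came out 5.0 kcal/mol too low.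

The product side lies at a reaction energy of -38.5 kcal/mol in electronic energy between the separate, relaxed molecules of the two sides at ωB97M-V/def2-TZVP//B3LYP-D3(BJ)/def2-SVP in the gas phase.

There remains the place of the saddle point on the way from reactants to product. A word on definitions: bond orders are Wiberg bond orders in the IAO basis and charges are IAO charges, at B3LYP-D3(BJ)/def2-SVP. In these terms C2-C4 has made 52% of its change in bond order at the transition state, while C7-C9 has made 20% of its change in bond order. Over both, the two forming bonds have made 36% of their change in bond order on average. As to position, the blind forecast that the transition state would be central does not hold: the transition state is early.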